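`C[B:6](C)[C@@H:5]1[CH:3]=[CH:7][CH:2]=[C:4]1c1ccco1`

The question is which bonds change in this step of a substituted cyclopentadiene, and where its barrier stands among those of its class. The reactant carries two groups on neighbouring ring carbons. C5, the one saturated ring carbon, holds the dimethylboryl group through B6, together with one hydrogen. C4, its neighbour, holds a furyl group, attached through the furan carbon next to the oxygen, and bears no hydrogen. The ring has five carbons, in the sequence C5, C3, C7, C2, C4, with double bonds at C7-C3 and C4-C2. Boron B6 bears two methyl groups besides C5, which gives it three bonds in all. The reaction as drawn is `C[B:6](C)[C@@H:5]1[CH:3]=[CH:7][CH:2]=[C:4]1c1ccco1>>C[B:6](C)[C@:4]1(c2ccco2)[CH:5]=[CH:3][CH:7]=[CH:2]1`.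

As drawn, from left to right, this step is a [1,5]-sigmatropic shift of a boryl group around a cyclopentadiene ring.

The boryl group passes from C5 to the adjacent C4, and both methyl groups stay on boron. B6-C4 is the new bond, and B6-C5 breaks. The double bonds of the ring change places as well: C5-C3 rises to a double bond and C2-C7 rises to a double bond, while C4-C2 drops to a single bond and C7-C3 drops to a single bond. Of the five ring bonds, four change order; the fifth, between C4 and C5, is drawn single on both sides. The ring stays whole, and the furan ring has no bond among those that change. In the product, C4 is the saturated ring carbon and bears both the boryl group and the furyl group, and C5 is a doubly bonded ring carbon that keeps its hydrogen.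

Both barriers are electronic energies in the gas phase, counted from the reactant at its lowest located minimum, on geometries from B3LYP-D3(BJ)/def2-SVP. At M06-2X/def2-TZVP this step's barrier is 8.9 kcal/mol, at ωB97M-V/def2-TZVP 8.9 kcal/mol: a move by 0.0 kcal/mol. Of its class 44 steps are computed alike: for them that move has a median of +0.6 kcal/mol, and eight of ten lie between 0.0 kcal/mol and +0.9 kcal/mol: this step lies at the lower edge of that span. For a next step of this class computed alike: add the class's median to the barrier at M06-2X/def2-TZVP and allow for 0.6 kcal/mol: in eight of ten or more of these steps the sum lay that near the barrier at ωB97M-V/def2-TZVP. On this step itself 8.9 kcal/mol with the median added gives 9.5 kcal/mol, 0.6 kcal/mol from the 8.9 kcal/mol at ωB97M-V/def2-TZVP: within that allowance; with nothing added the two barriers lie 0.0 kcal/mol apart; this step is itself among the 44 steps counted.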